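Notes to self on a fragmentation step, forecast against calculation. What the forecaster could see: the drawn structures, the list of bonds that change, the level and the medium. What it could not see: any number from the calculation.

The structures first. The reactant is `[H]/N=C/C(=C)C(C)(N)CC`, with labels `[H]/[N:3]=[CH:1]/[C:8](=C)[C:2](C)(CC)[NH2:9]`. The imine nitrogen N3 is double-bonded to C1. C1 is joined to C8, which also carries a terminal methylene. C8 is joined to C2, a quaternary carbon with a methyl group, an ethyl group and the amino nitrogen N9. H9 sits on N9. The products are the ketimine `[H]/[N:9]=[C:2](\C)CC` and the amino allene `C=[C:8]=[CH:1][NH2:3]`. Reading the two sides against each other: N3-H9 forms, N9-H9 breaks and C2-C8 breaks. The reacting atoms N3, C1, C8, C2, N9 and H9 make up a ring of six atoms at the transition state.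

Now the forecast. The forecaster pictured a cyclic hydrogen shift with cleavage of the carbon-carbon bond, six electrons moving round the six atoms. It reasoned that the substituents on C2 should ease the cleavage somewhat. The forecaster argued that such a fragmentation would be costly because a strong sigma bond must be largely broken before the new bonds pay back, and that is how it arrived at its guess for the barrier. It expected C2-C8 to be clearly stretched at the saddle point. The hydrogen was expected to lie roughly midway between the two nitrogens, with N9-H9 elongated accordingly. The forecaster concluded that the transition state would be central.

On to the calculation, geometry first. The hydrogen starts with N9-H9 measuring 1.02 Å at the reactant end of the path. The optimised saddle point has N9-H9 measuring 1.27 Å at the transition state, and the forecast of 1.30 Å for N9-H9 was 0.03 Å too long, which counts as a hit. On the receiving side, N3-H9 at the transition state, 1.28 Å, and N9-H9, 1.27 Å, are about the same. The carbon-carbon bond starts with C2-C8 measuring 1.54 Å at the reactant end of the path, and the saddle point shows C2-C8 measuring 2.31 Å at the transition state. For this distance, the forecast of 2.15 Å for C2-C8 was 0.16 Å too short.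

What moves in the imaginary mode? The saddle point has a single imaginary frequency of 1287i cm-1. Splitting that motion up, of the stretching of the three forming and breaking bonds in the imaginary mode, N3-H9 makes up 51%, and of the stretching of the three forming and breaking bonds in the imaginary mode, N9-H9 makes up 48%. Of the stretching of the three forming and breaking bonds in the imaginary mode, C2-C8 makes up 1%.

Next, how far the bonds have come. A convention to remember: by bond order is meant the Wiberg bond order in the IAO basis, by charge the IAO charge, at B3LYP-D3(BJ)/def2-SVP. N3-H9 has covered 52% of the way to its product bond order at the transition state, and N9-H9 has covered 53% of the way to its product bond order. C2-C8 has covered 69% of the way to its product bond order. The pi framework at the same point shows a bond order of 1.50 for C2-N9, a bond order of 1.46 for C1-C8 and a bond order of 1.46 for N3-C1. Averaged, the three forming and breaking bonds have made 58% of their change in bond order on average. Along the path the bonds change in one stage. Concerning where the saddle point lies along the path, the blind forecast that the transition state would be central holds: the transition state is central.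

Charges, reactant beside saddle point. C8 carries -0.02 e on C8 at the reactant end of the path and then -0.15 e on C8 at the transition state. C2 carries 0.15 e on C2 at the reactant end of the path and then 0.21 e on C2 at the transition state.

Energies come at the end. Convention for these: the level is ωB97M-V/def2-TZVP//B3LYP-D3(BJ)/def2-SVP in the gas phase and the energies are given in electronic energy, unless something else is named; a barrier is counted from the minimum at the reactant end of the path. The step as a whole comes with a 28.4 kcal/mol reaction energy in electronic energy between the minima at the two ends of the path at ωB97M-V/def2-TZVP//B3LYP-D3(BJ)/def2-SVP in the gas phase. Across the methods, on the geometries optimised at B3LYP-D3(BJ)/def2-SVP, the saddle point's and those of the minima on both sides, the barrier in electronic energy above the minimum at the reactant end of the path in the gas phase comes to 51.0 kcal/mol at B3LYP-D3(BJ)/def2-SVP, 57.8 kcal/mol at M06-2X/def2-TZVP and 59.6 kcal/mol at ωB97M-V/def2-TZVP. The blind forecast of 43.0 kcal/mol for the barrier in electronic energy above the minimum at the reactant end of the path at ωB97M-V/def2-TZVP//B3LYP-D3(BJ)/def2-SVP in the gas phase was 16.6 kcal/mol too low.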